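`C/[CH:1]=[CH:4]/[CH-:8][N+:5](C1CCCC1)=[CH2:9]>>C[C@H:1]1[CH2:9][N:5](C2CCCC2)[CH:8]=[CH:4]1`

`C/[CH:1]=[CH:4]/[CH-:8][N+:5](c1ccc(C#N)cc1)=[CH2:9]>>C[C@H:1]1[CH2:9][N:5](c2ccc(C#N)cc2)[CH:8]=[CH:4]1`

The two reactions drawn here belong to one class: read from left to right, each is a 1,5-electrocyclisation of a C-vinyl azomethine ylide.

In the cyclopentyl member and the 4-cyanophenyl member alike, the reacting atoms form one open chain, C9, N5, C8, C4 and C1 in that order, with a methyl group on C1. Each reactant is an azomethine ylide drawn with a positive charge on N5 and a negative charge on C8; one double bond joins N5 to the methylene carbon C9, and another joins C4 to C1. Read from left to right, the two ends of the chain meet: C9-C1 forms, and no bond breaks as drawn. Along the chain, N5-C9 drops to a single bond, C4-C1 drops to a single bond, and C8-C4 rises to a double bond. The formal charges are gone from the drawing. The one group that differs is the substituent on N5. The cyclopentyl member carries a cyclopentyl group there; the 4-cyanophenyl member carries a phenyl ring, with a cyano group para to the ring carbon bonded to N5. This group therefore stands on N5, next to C9, which gains the new bond. Each product is a neutral ring of five atoms, a dihydropyrrole, holding one nitrogen and one carbon-carbon double bond, with the methyl group on a ring carbon and the varied group on nitrogen.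

Electronic energy and the gas phase apply to every barrier here; no structure is optimised anew for either level: the geometries are those of B3LYP-D3(BJ)/def2-SVP; the zero of both barriers is the reactant at its lowest located minimum; gaps of 1.0 kcal/mol or less are left uncalled.

At B3LYP-D3(BJ)/def2-SVP the calculation gives 11.0 kcal/mol for the cyclopentyl member and 8.4 kcal/mol for the 4-cyanophenyl member; between the two lies a gap of 2.6 kcal/mol, the 4-cyanophenyl member being the lower.

The barriers at ωB97M-V/def2-TZVP are 9.0 kcal/mol for the cyclopentyl member and 7.2 kcal/mol for the 4-cyanophenyl member; the gap is 1.8 kcal/mol, and the lower barrier is the 4-cyanophenyl member's.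

The barriers move by -2.0 kcal/mol for the cyclopentyl member and by -1.2 kcal/mol for the 4-cyanophenyl member between B3LYP-D3(BJ)/def2-SVP and ωB97M-V/def2-TZVP; the gap, the 4-cyanophenyl member's barrier less the cyclopentyl member's, goes from -2.6 kcal/mol to -1.8 kcal/mol: a move of 0.8 kcal/mol.

Taking the counted pairs of the class together, 154 pairs of 112 reactions, the same change of level moves a barrier by 0.8 kcal/mol in the median and a pair's gap by 0.4 kcal/mol, sizes without sign; eight of ten gaps move by 1.0 kcal/mol or less; where the gap is called at B3LYP-D3(BJ)/def2-SVP, in 79 pairs, the order holds at ωB97M-V/def2-TZVP in 65, turns in none and is too close to call in 14; this pair is among those counted.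

Turning to a further pair of the class, take the gap at B3LYP-D3(BJ)/def2-SVP as the estimate of the gap at ωB97M-V/def2-TZVP, usually to within 1.0 kcal/mol; a barrier by itself moves by 0.8 kcal/mol in the median, at least twice as far as a gap (0.4 kcal/mol); these numbers leave aside how near either level comes to the truth.

Here the gap moves by 0.8 kcal/mol, which is within the allowance of 1.0 kcal/mol; the order of the two holds, with the 4-cyanophenyl member the lower at B3LYP-D3(BJ)/def2-SVP as at ωB97M-V/def2-TZVP.

How often such an estimate holds was counted on some computed cases of the class; for further cases it may hold less often.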